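What comes to mind first when you look at these two structures and their product? `COC(=O)[N:5]=[N+:3]=[N-:9].CC(C)C[C:7]#[CH:6]>>COC(=O)[n:5]1[n:3][n:9][cH:6][c:7]1CC(C)C`. As drawn, from left to right, this step is a 1,3-dipolar cycloaddition of an azide to an alkyne. Partner A is `COC(=O)[N:5]=[N+:3]=[N-:9]`, which bears N3, N5 and N9, and partner B is `[CH:6]#[C:7]CC(C)C`, which bears C6 and C7. The forecaster's first thought was that the azide would add across the triple bond and close a ring of five atoms.

Read the labels with me. N5 carries the ester group, N3 is the middle nitrogen, and N9 is the free end of the azide. C6 is the terminal alkyne carbon with its hydrogen, and C7 carries the branched chain. Two new bonds form, N5-C7 and N9-C6, and you can trace the product ring through N5, N3, N9, C6 and C7.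

How high should the climb be? The forecaster reasoned that the ester group on N5 would pull electron density out of the azide and make it a better partner for an alkyne with an alkyl chain. It also expected the addition to an unactivated alkyne to stay sluggish, because the gain from the new ring would appear only after considerable distortion.

And the two contacts? N9 was mistakenly thought to carry the most negative character of the dipole (in an azide the substituted nitrogen, here N5, is the more negative and nucleophilic end), and it was expected to attack the unsubstituted carbon C6. On that mistaken premise, N5 should be less nucleophilic with its ester group, and its contact with C7 should stay longer. The forecaster expected both distances to lie clearly above a single bond, with N9-C6 the tighter of the two.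

What should the saddle point look like overall? The forecaster reasoned that the step would release energy and yet need both linear fragments bent. The forecaster concluded that the transition state would be central.

Now open the calculation. The path has a single stage. Take the contact to the carbon with the chain: the optimised structure has an N5-C7 distance of 2.29 Å at the transition state. The forecast of 2.30 Å for N5-C7 is 0.01 Å longer than the calculated value and counts as a hit. Next comes an N9-C6 distance of 2.11 Å. The forecast of 2.15 Å for N9-C6 is 0.04 Å longer than the calculated value and counts as a hit. Set side by side, N9-C6 at the transition state, 2.11 Å, is shorter than N5-C7, 2.29 Å. Where do these contacts end up? The finished ring has an N5-C7 distance of 1.38 Å at the product end of the path and an N9-C6 distance of 1.37 Å.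

What does all this cost? The setting, unless another is named: electronic energy, ωB97M-V/def2-TZVP//B3LYP-D3(BJ)/def2-SVP, the gas phase, with a barrier measured from the separated molecules. Across the whole step the calculation puts a -67.0 kcal/mol reaction energy between the separate, relaxed molecules of the two sides, in electronic energy at ωB97M-V/def2-TZVP//B3LYP-D3(BJ)/def2-SVP in the gas phase. Now look at the price of reaching the saddle point, split by partner. The 22.2 kcal/mol of electronic energy to distort partner A, the 7.8 kcal/mol of electronic energy to distort partner B and the electronic interaction energy of -17.5 kcal/mol between them add up to the barrier of 12.5 kcal/mol in electronic energy above the separated molecules at B3LYP-D3(BJ)/def2-SVP in the gas phase. What height do the other levels give you? Level after level on the same structures (the saddle point and the minima on both sides, from B3LYP-D3(BJ)/def2-SVP), the barrier in electronic energy above the separated molecules in the gas phase reads 12.5 kcal/mol at B3LYP-D3(BJ)/def2-SVP, 20.2 kcal/mol at M06-2X/6-311+G(d,p), 22.9 kcal/mol at M06-2X/def2-TZVP, 13.1 kcal/mol at PBE0-D3(BJ)/def2-SVP and 20.0 kcal/mol at ωB97M-V/def2-TZVP. The blind forecast of 24.0 kcal/mol for the barrier in electronic energy above the separated molecules at ωB97M-V/def2-TZVP//B3LYP-D3(BJ)/def2-SVP in the gas phase lies 4.0 kcal/mol over the calculated value.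

Finally, the bonds themselves. Charges are IAO charges and bond orders are Wiberg bond orders in the IAO basis, at B3LYP-D3(BJ)/def2-SVP. At the saddle point the forming pair shows N5-C7 with a bond order of 0.22 at the transition state and N9-C6 with a bond order of 0.34. The bonds that the partners brought with them show N5-N3 with a bond order of 1.37, N3-N9 with a bond order of 2.15 and C7-C6 with a bond order of 2.52. Has charge moved between the partners? Partner A has taken up 0.11 e of charge at the transition state, and partner B has given up 0.11 e of charge at the transition state. And how far along is each new bond? N5-C7 stands at 19% of its change in bond order at the transition state, and N9-C6 stands at 26% of its change in bond order. The two forming bonds have made 22% of their change in bond order on average. The blind forecast that the transition state would be central does not hold: the transition state is early.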